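How far along its path does the saddle point of this step lie, and where does that place it among steps of its kind?

Good question, and we can start from the drawing alone, so take the reaction as written: `C[N-:3][N+:5]#[C:9]C(F)(F)F.CN(C)C(=O)[C:4]#[CH:8]>>CN(C)C(=O)[c:4]1[n:3](C)[n:5][c:9](C(F)(F)F)[cH:8]1`. Go through the reacting atoms one by one and ask what each carries. In the left partner, `C[N-:3][N+:5]#[C:9]C(F)(F)F`, a chain runs from N3 through N5 to C9. N3 bears a methyl group and a formal negative charge. N5, in the middle of the chain, bears a formal positive charge and no substituent. C9 is joined to N5 by a triple bond and bears a trifluoromethyl group. In the other partner, `CN(C)C(=O)[C:4]#[CH:8]`, C4 and C8 are joined by a triple bond. C4 bears the carbonyl carbon of a dimethylamide group, and C8 is a terminal carbon with one hydrogen on it. The two ends of the chain differ, then, and so do the two ends of the triple bond: a methyl group at N3 and a trifluoromethyl group at C9 on one side, a dimethylamide group at C4 and a hydrogen at C8 on the other.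

As drawn, from left to right, this step is a 1,3-dipolar cycloaddition of a nitrile imine to an alkyne.

Now follow the atoms into the product, `CN(C)C(=O)[c:4]1[n:3](C)[n:5][c:9](C(F)(F)F)[cH:8]1`. Two bonds form. C9-C8 joins the carbon with the trifluoromethyl group to the carbon with the hydrogen, and N3-C4 joins the nitrogen with the methyl group to the carbon with the dimethylamide group. No bond of the drawing breaks: N3 stays bonded to N5, N5 to C9, and C8 to C4. C9-N5 and C8-C4, each drawn triple on the left, are drawn as ring bonds on the right, and N5-N3 is a ring bond there as well. The product has a ring of five atoms, two of them nitrogen. Going round it from C4, one meets N3, N5, C9 and C8, and then C4 again. Each atom keeps the group it came with: the methyl group on N3, the trifluoromethyl group on C9, the dimethylamide group on C4 and the hydrogen on C8, while N5 carries none. The drawing gives the two ends of the path. The point in question lies between them, at the saddle point, where these same reacting atoms form a ring of five atoms.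

Energies are electronic, at B3LYP-D3(BJ)/def2-SVP in the gas phase, counted from the complex of the two partners; how far a bond has come means the share made of its change in Wiberg bond order between the path's two ends. This step's barrier is 6.3 kcal/mol and its reaction energy -110.7 kcal/mol. At the saddle point C9-C8 measures 2.25 Å (bond order 0.25) and N3-C4 measures 2.60 Å (bond order 0.13). There the two forming bonds have come 14% of their way on the mean; in its class, 149 steps computed alike, the median is 15% and eight of ten lie between 13% and 17%: this step lies at the lower edge of that span, within a point of its end. Cut in two at their median reaction energy, -107.9 kcal/mol, these steps part so: the more downhill half has its saddle points at a median of 14%, the other half at 16%: 2 points apart, the more downhill half the less far along, but step by step the tie is weak (a correlation of +0.44 between reaction energy and progress; under +0.50): in this class the two halves do not part clearly; this step is of the more downhill half. Beside two other classes computed alike, from the most downhill on, each with its median reaction energy and the median of how far the bonds have come at its saddle points: this step's class, 149 steps: -107.9 kcal/mol, 15%; a 1,3-dipolar cycloaddition of an azide to an alkene, 434 steps: -21.0 kcal/mol, 35%; an electrocyclic ring opening of a cyclobutenone to a vinylketene, 632 steps: -1.5 kcal/mol, 59%. Within 2 points of the median of this step's class: there lie eight of ten or more of its steps, and so much a next step of the class has to allow for.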